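Here is what we have on the board: `C[C:5](C)=[CH2:2].[H]/N=[CH:4]\[C:3](C)(O)[OH:7]>>C[C:3](O)=[O:7].[H]/N=[CH:4]\[C:5](C)(C)[CH3:2]`. Let us begin with the groups on the reacting atoms. On the left, C5 carries two methyl groups and a double bond to C2, a methylene end. In the other molecule, C3 carries a methyl group and two hydroxyl groups, and one of those hydroxyl groups is made up of O7 and H7. C3 is also joined to C4, which carries one hydrogen and a double bond to a nitrogen that has a hydrogen of its own.

Now we read across to the right-hand side. The former H7 sits on C2, which has become a methyl group, and C5 now carries three methyl groups and C4. The remains of C3 are acetic acid. So C2-H7 and C5-C4 form, while H7-O7 and C4-C3 break. C3-O7 rises to a double bond and C5-C2 drops to a single bond. The reacting atoms form a ring of six atoms at the transition state: H7, O7, C3, C4, C5 and C2.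

What is open? Where in the stretch of bond change does the transition state lie? How high is the barrier? Does the path pause at an intermediate? And do the two bonds that break, H7-O7 and C4-C3, change together or one after the other?

A word on conventions: what follows is electronic energy at B3LYP-D3(BJ)/def2-SVP in the gas phase wherever nothing else is named, with each barrier counted from the complex of the two partners. Bond orders are Wiberg bond orders in the IAO basis.

We follow four bonds along the path, the two that form and the two that break. Look at where H7 sits between O7 and C2, and at where C4 sits between C3 and C5: 2% into the stretch of the path in which the bonds change, the electronic energy at B3LYP-D3(BJ)/def2-SVP in the gas phase stands at 22.5 kcal/mol above the complex of the two partners; C2-H7 is 1.72 Å long (bond order 0.10), C5-C4 is 2.42 Å long (0.07), H7-O7 is 0.98 Å long (0.76), C4-C3 is 1.56 Å long (0.92).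

Next we turn to the top of the climb and to the same four bonds. 44% into that stretch the energy stands at 60.5 kcal/mol; C2-H7 is 1.19 Å long (bond order 0.65), C5-C4 is 2.12 Å long (0.41), H7-O7 is 1.43 Å long (0.25), C4-C3 is 1.82 Å long (0.59).

At 44% of that stretch the path is not yet at its end: the energy there lies 87.8 kcal/mol above the minimum at the product end of the path. The calculation gives a -27.3 kcal/mol reaction energy in electronic energy between the minima at the two ends of the path at B3LYP-D3(BJ)/def2-SVP in the gas phase.

Where, then, does the saddle point lie? The transition state lies at 44% of the stretch of the path in which the bonds change. In terms of its character, judged by how far the bond changes have come, the transition state is central. The climb comes out as a 60.5 kcal/mol barrier in electronic energy above the complex of the two partners at B3LYP-D3(BJ)/def2-SVP in the gas phase. Beside it stands a 70.4 kcal/mol barrier in electronic energy above the complex of the two partners at ωB97M-V/def2-TZVP//B3LYP-D3(BJ)/def2-SVP in the gas phase.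

Does the path pause anywhere? In the calculation, the path runs in one stage.

How do the bonds compare at the saddle point? Among the two that form, at the transition state, C5-C4 is less advanced than C2-H7. For the two bonds of the migrating hydrogen, H7-O7 and C2-H7 are about equally far along at the transition state. Among the two that break, H7-O7 is further along than C4-C3 at the transition state.

That leaves the sequence of those two breaking bonds along the whole stretch. Along the path H7-O7 changes before C4-C3. To put positions on this, H7-O7 reaches half of its change at 35% of the stretch of the path in which the bonds change, and C4-C3 reaches half of its change at 50% of that stretch.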